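Which bonds have to be made and broken in `Fc1ccc([C:5]#[N+:2][CH2-:3])cc1.Fc1ccc([C:4]#[CH:9])cc1>>Fc1ccc([C:5]2=[N:2][CH2:3][C:4](c3ccc(F)cc3)=[CH:9]2)cc1`, and how high is the barrier of this step?

As drawn, from left to right, this step is a 1,3-dipolar cycloaddition of a nitrile ylide to an alkyne.

Two bonds form here, C5-C9 and C3-C4, and no bond is drawn as breaking outright. The ylide is `[CH2-:3][N+:2]#[C:5]c1ccc(F)cc1`: C5 bears a para-fluorophenyl group and is triple-bonded to N2, which carries the formal positive charge, and N2 is joined to C3, a methylene end that carries the formal negative charge. The alkyne is `[CH:9]#[C:4]c1ccc(F)cc1`: C4 bears a second para-fluorophenyl group, and C9 is the terminal carbon with its hydrogen. The drawing pairs the ends this way: the methylene carbon C3 joins the aryl-bearing alkyne carbon C4, and the terminal carbon C9 joins the aryl-bearing carbon C5. What is new in the product is a five-membered ring of C5, N2, C3, C4 and C9. In that ring C5 carries a double bond to N2, C4 carries a double bond to C9, the two aryl groups stand on C5 and C4 with C9 between them, and C3 is a ring methylene between N2 and C4. The formal charges of the ylide are gone.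

The geometries come from B3LYP-D3(BJ)/def2-SVP; the barriers, electronic energies in the gas phase, count from the separated molecules. +3.5 kcal/mol: by so much this step's barrier moves from B3LYP-D3(BJ)/def2-SVP, 5.2 kcal/mol, to ωB97M-V/def2-TZVP, 8.7 kcal/mol. The class's own record, 143 steps computed alike: a median move of +2.8 kcal/mol, eight of ten from +2.2 kcal/mol to +3.5 kcal/mol: this step lies at the upper edge of that span. What to allow for on a next step of this class computed alike: 0.7 kcal/mol around the barrier at B3LYP-D3(BJ)/def2-SVP with the class's median added, as in eight of ten or more of these steps. On this step itself the barrier at B3LYP-D3(BJ)/def2-SVP lies 3.5 kcal/mol from the one at ωB97M-V/def2-TZVP; the median added brings it to 8.0 kcal/mol, 0.7 kcal/mol away: within the allowance. This step is not among the 143 steps counted.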